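A: Begin with what the forecaster could see: the two drawn structures, the list of bonds that change, and the question asked. It saw no energy, no distance and no bond order from the calculation.

B: Then give me the structures.

A: The reactant is `C[c:6]1[n:3][cH:5][c:1](C)[n:4]1C`, a five-membered ring with two nitrogens and three methyl groups, one each on C1, C6 and N4. The product is `C/[C:6]([N:3]1[CH:5]=[C:1]1C)=[N:4]\C`. N4-C1 breaks and C1-N3 forms. So the ring of five atoms contracts to a ring of three made of N3, C5 and C1, and the C6 and N4 atoms end up outside it as an arm on N3. The reacting atoms C1, N3, C6 and N4 form a ring of four atoms at the saddle point.

B: How did the forecaster get from there to a picture of the transition state?

A: The forecaster reasoned that the reactant would give up all the delocalisation of its ring. It thought the small unsaturated ring of the product would be costly as well. The forecaster concluded that the step should run steeply upward in energy, and that the transition state should therefore look like the product.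

B: And the two distances?

A: The forecaster expected the new bond to be fairly short already at the saddle point and the old bond to be well stretched. It reasoned that C1 and N3 would sit close across the ring from the start, so that the forming bond should have a short way to contract. The breaking bond, it thought, would have to lengthen a great deal.

B: The barrier?

A: The forecaster argued that the barrier should exceed the cost of the reaction itself. It expected a further cost from disturbing the ring on top of that.

B: Good. Now the geometry. Where does the breaking bond begin?

A: The calculation gives N4-C1 at 1.39 Å at the reactant end of the path. At the saddle point it gives N4-C1 at 2.56 Å at the transition state. On that distance: the forecast of 2.05 Å for N4-C1 is 0.51 Å shorter than the calculated value.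

B: And the forming bond?

A: There the calculation gives C1-N3 at 2.06 Å. On that distance: the forecast of 1.80 Å for C1-N3 is 0.26 Å shorter than the calculated value. For the closed three-membered ring the calculation gives C1-N3 at 1.49 Å at the product end of the path.

B: Distances are one measure. What do the bond orders say about how far each bond has come?

A: A word on definitions: the charges are IAO charges and the bond orders are of Wiberg's kind, in the IAO basis, at B3LYP-D3(BJ)/def2-SVP. The calculation finds N4-C1 with a bond order of 0.13 at the transition state and C1-N3 with a bond order of 0.58. In terms of progress, N4-C1 has covered 90% of the way to its product bond order, and C1-N3 has covered 63% of the way to its product bond order.

B: Which bond moves in the imaginary mode?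

A: The saddle point has a single imaginary frequency of 318i cm-1, and C1-N3 makes up 85% of the stretching of the two forming and breaking bonds in the imaginary mode.

B: And the average over both bonds?

A: According to the calculation, the two forming and breaking bonds have made 76% of their change in bond order on average at the transition state. On the position of the saddle point: the blind forecast that the transition state would be late holds: this is a late transition state.

B: Does N4 take up charge as it leaves C1?

A: The calculation puts -0.09 e on N4 at the reactant end of the path and -0.38 e on N4 at the transition state.

B: Now the energies. What is the convention?

A: This one: unless something else is named, an energy here is an electronic energy at ωB97M-V/def2-TZVP on geometries from B3LYP-D3(BJ)/def2-SVP in the gas phase, and a barrier is counted from the minimum at the reactant end of the path. For the step as a whole the calculation gives a reaction energy in electronic energy between the minima at the two ends of the path at ωB97M-V/def2-TZVP//B3LYP-D3(BJ)/def2-SVP in the gas phase that comes to 89.3 kcal/mol.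

B: Does the choice of functional matter for the climb?

A: The calculation gives a barrier in electronic energy above the minimum at the reactant end of the path at B3LYP-D3(BJ)/def2-SVP in the gas phase that comes to 108.7 kcal/mol. With another functional it gives a barrier in electronic energy above the minimum at the reactant end of the path at M06-2X/def2-TZVP//B3LYP-D3(BJ)/def2-SVP in the gas phase that comes to 111.8 kcal/mol.

B: And the value the forecaster aimed at?

A: The calculation gives a barrier in electronic energy above the minimum at the reactant end of the path at ωB97M-V/def2-TZVP//B3LYP-D3(BJ)/def2-SVP in the gas phase that comes to 110.7 kcal/mol. On the barrier: the blind forecast of 78.0 kcal/mol for the barrier in electronic energy above the minimum at the reactant end of the path at ωB97M-V/def2-TZVP//B3LYP-D3(BJ)/def2-SVP in the gas phase lies 32.7 kcal/mol under the calculated value.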